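What do the two structures show as drawn? The hydrogen member is `C=[C:4]1C[N:2]=[CH:8][O:5]1`, a ring of five atoms with a methylene group outside the ring on C4. In that ring C8 sits between N2 and O5, bonded to both. The amino member, `C=[C:4]1C[N:2]=[C:8](N)[O:5]1`, is the same ring with an amino group on C8 where the other carries hydrogen.

Which bonds must change? The step is `C=[C:4]1C[N:2]=[CH:8][O:5]1>>C=[C:4]1C[N:2]1[CH:8]=[O:5]` for one member and `C=[C:4]1C[N:2]=[C:8](N)[O:5]1>>C=[C:4]1C[N:2]1[C:8](N)=[O:5]` for the other. C4-N2 forms and C4-O5 breaks. C8-N2 drops to a single bond, and C8-O5 rises to a double bond. The product holds a ring of three atoms, with C8 and O5 outside it as an acyl group on N2. The four reacting atoms form a ring of four at the saddle point.

Where does the varied group sit? C8 neither gains nor gives up a neighbour among the ring atoms. It is bonded to N2, which takes on the new bond, and to O5, which gives up the old one.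

What would one expect from this alone? The forecaster reasoned that the amino group pushes electron density into the double bond at C8 and on to N2. It expected N2 to attack C4 more readily for that. The forecaster argued that the same push should support the growing carbonyl group and, mistakenly, that it should spread the negative charge gathering on O5, though a donor's push adds to such a charge. Hydrogen, the forecaster thought, offers none of this. It also expected the amino group to stabilise the product, and the transition state should feel a part of that.

How are the energies counted? Throughout, barriers are counted from the reactant as the data set optimised it on its own; unless something else is named they are given in electronic energy, in the gas phase, at B3LYP-D3/TZVP. The energies are the RGD1 data set's own, at B3LYP-D3/TZVP; the set assigned each saddle point to its reaction with a trained classifier and reports no path followed from any of them at a DFT level; bond orders and charges are ours, at B3LYP-D3(BJ)/def2-SVP on the data set's geometries.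

What does the change do to the barrier? The calculation gives a plain result: the barrier in electronic energy at B3LYP-D3/TZVP in the gas phase (above the reactant as the data set optimised it on its own) of the amino member lies 3.0 kcal/mol below that of the hydrogen member. On which member it is: the blind forecast that the amino member would have the lower barrier holds: the barrier in electronic energy at B3LYP-D3/TZVP in the gas phase (above the reactant as the data set optimised it on its own) for the hydrogen member, 64.9 kcal/mol, is higher than that for the amino member, 61.9 kcal/mol. On the size of the gap: the blind forecast of 3.0 kcal/mol for the gap by which the amino member would lie below the other, both barriers taken in electronic energy at B3LYP-D3/TZVP in the gas phase (above the reactant as the data set optimised it on its own), came out exactly right, which counts as a hit.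

How far have the two ring bonds come at each saddle point? A word on terms: by bond order is meant the Wiberg bond order in the IAO basis, by charge the IAO charge, at B3LYP-D3(BJ)/def2-SVP on the data set's geometries. For one member, at the transition state of the hydrogen member, C4-O5 is further along than C4-N2. For the other, at the transition state of the amino member, C4-N2 is less advanced than C4-O5. Set side by side, the two members are about the same in the share of its change in bond order that C4-N2 has made, the share of its change in bond order that C4-O5 has made and the charge on C4, all at the transition state.

What of the two atoms bonded to C8? On the nitrogen, the calculation finds that the charge on N2 at the transition state of the hydrogen member, -0.39 e, is more positive than that at the transition state of the amino member, -0.45 e. On the oxygen, it finds that the charge on O5 at the transition state of the amino member, -0.54 e, is more negative than that at the transition state of the hydrogen member, -0.50 e.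

How do the two products compare in energy? The calculation finds that the reaction energy in electronic energy at B3LYP-D3/TZVP in the gas phase (between the molecules of the two sides, each as the data set optimised it on its own) for the hydrogen member, 24.1 kcal/mol, is higher than that for the amino member, 17.2 kcal/mol.

Does the charge on O5 go along with the barrier here?

In this pair the lower barrier in electronic energy at B3LYP-D3/TZVP in the gas phase goes with the more negative charge on O5 at the transition state.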